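`CC[C:7]1=[CH:3][S:1][C@H:6]1C`

An ethyl group sits on C7 and a methyl group on C6 in the reaction as drawn, `CC[C:7]1=[CH:3][S:1][C@H:6]1C>>CC/[C:7]([CH:3]=[S:1])=[CH:6]\C`. As drawn, from left to right, this step is a four-electron ring opening of a 2H-thiete. The reactant is a four-membered ring of S1, C3, C7 and C6, with its one double bond between C3 and C7 and the sulfur atom linking C3 to C6. C3 carries one hydrogen, C6 carries one hydrogen beside its methyl group and is the stereocentre of the ring, and S1 carries no substituent. C7 has no hydrogen, and the ethyl group is its one substituent. The S1-C6 bond breaks. C3-C7 drops to a single bond, S1-C3 rises to a double bond and C7-C6 rises to a double bond. The product is an open chain, with S1 a terminal sulfur atom bound to C3 alone and C6 an alkene carbon bearing its methyl group and one hydrogen. In the steps of this class one molecule passes through the saddle point; either barrier is a height above the reactant at its lowest located minimum; energies, harmonic frequencies and geometries are from B3LYP-D3(BJ)/def2-SVP, the gas ideal, 1 atm, 298.15 K. To the electronic barrier are added the changes in zero-point energy and thermal enthalpy and the entropy term, which is minus the temperature times the change in entropy. -1.7 kcal/mol: that is the correction of this step, whose barrier is 22.9 kcal/mol in electronic energy and 21.2 kcal/mol in free energy. By itself the entropy term is -0.4 kcal/mol: on one molecule's way to the saddle point, translation and nearly all rotation stay as they were. Four in five of 106 counted steps of the class show a correction from -1.9 kcal/mol to -0.5 kcal/mol, median -1.2 kcal/mol; this step's correction lies inside that range. On a further step of the class take 1.2 kcal/mol off the electronic barrier and keep a margin of 0.7 kcal/mol: that held in at least four of five counted steps. The rule's answer for this step is 21.7 kcal/mol, the calculated barrier 21.2 kcal/mol; they part by 0.5 kcal/mol: inside the margin.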